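I start with the drawing: `Fc1ccc([N:2]=[N+:6]=[N-:1])cc1.C1CC1[C:7]#[CH:5]>>Fc1ccc(-[n:2]2[n:6][n:1][cH:5][c:7]2C2CC2)cc1`. N2 carries the fluorophenyl ring. N1 is the terminal nitrogen of the azide, and N6 stands between the two. C7 carries the cyclopropyl ring, and C5 carries a hydrogen. C7 and C5 are drawn with a triple bond between them. Two bonds form: N2-C7 and N1-C5. The product ring holds N2, N6, N1, C5 and C7, so the fluorophenyl and cyclopropyl rings end up on neighbouring ring atoms.

As drawn, from left to right, this step is a 1,3-dipolar cycloaddition of an azide to an alkyne.

That leaves me with one saddle point and three questions. How high is it? In which kind of energy? Counted from where?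

I fix my convention now: energies are given in electronic energy at ωB97M-V/def2-TZVP//B3LYP-D3(BJ)/def2-SVP in the gas phase and a barrier is counted from the separated molecules, unless something else is named. The calculation gives a 19.2 kcal/mol barrier above the separated molecules, in electronic energy at ωB97M-V/def2-TZVP//B3LYP-D3(BJ)/def2-SVP in the gas phase.

Now I walk through the kinds of energy, one term at a time. Zero-point energy is the vibrational energy that a molecule keeps even in its lowest vibrational state. With that term in place, I have a 19.9 kcal/mol barrier above the separated molecules, in electronic energy with zero-point energy at ωB97M-V/def2-TZVP//B3LYP-D3(BJ)/def2-SVP in the gas phase. At B3LYP-D3(BJ)/def2-SVP in the gas phase, electronic energy with zero-point energy in place of electronic energy moves the barrier, counted from the separated molecules, by 0.7 kcal/mol: the two values count as about the same.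

Enthalpy is my next stop. Here the saddle point carries a 19.6 kcal/mol barrier above the separated molecules, in enthalpy at ωB97M-V/def2-TZVP//B3LYP-D3(BJ)/def2-SVP in the gas phase. At B3LYP-D3(BJ)/def2-SVP in the gas phase, enthalpy in place of electronic energy moves the barrier, counted from the separated molecules, by 0.4 kcal/mol: the two values count as about the same.

Now free energy, and I begin with the harmonic treatment. I write down a 31.8 kcal/mol barrier above the separated molecules, in free energy (harmonic, 1 atm) at ωB97M-V/def2-TZVP//B3LYP-D3(BJ)/def2-SVP in the gas phase. At B3LYP-D3(BJ)/def2-SVP in the gas phase, free energy (harmonic, 1 atm) in place of electronic energy raises the barrier, counted from the separated molecules, by 12.6 kcal/mol.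

The low modes come next. The treatment after Grimme yields a 33.0 kcal/mol barrier above the separated molecules, in free energy (low modes after Grimme, 1 atm) at ωB97M-V/def2-TZVP//B3LYP-D3(BJ)/def2-SVP in the gas phase.

The standard state is the final switch on this list. Harmonic free energy now gives a 29.9 kcal/mol barrier above the separated molecules, in free energy (harmonic, 1 M) at ωB97M-V/def2-TZVP//B3LYP-D3(BJ)/def2-SVP in the gas phase. With the low modes after Grimme, I note a 31.1 kcal/mol barrier above the separated molecules, in free energy (low modes after Grimme, 1 M) at ωB97M-V/def2-TZVP//B3LYP-D3(BJ)/def2-SVP in the gas phase.

I leave the kinds of energy and turn to the zero of the count. The two partners also form a complex, and that minimum is a starting point of its own. From that complex, the climb comes out as a 24.7 kcal/mol barrier above the complex of the two partners, in electronic energy at ωB97M-V/def2-TZVP//B3LYP-D3(BJ)/def2-SVP in the gas phase. In free energy, the same zero gives a 26.9 kcal/mol barrier above the complex of the two partners, in free energy (harmonic, 1 M) at ωB97M-V/def2-TZVP//B3LYP-D3(BJ)/def2-SVP in the gas phase. Counted from the complex of the two partners the barrier in electronic energy at B3LYP-D3(BJ)/def2-SVP in the gas phase is 6.8 kcal/mol higher than counted from the separated molecules. The depth of the complex is no sharp number here: in a double-zeta basis close partners borrow each other's basis functions, and that lowers both the complex and the transition state by a few kcal/mol against the separated molecules.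

Where does the step lead? The step has a -64.0 kcal/mol reaction energy between the minima at the two ends of the path, in electronic energy at B3LYP-D3(BJ)/def2-SVP in the gas phase. It has a -66.4 kcal/mol reaction energy between the minima at the two ends of the path, in electronic energy at ωB97M-V/def2-TZVP//B3LYP-D3(BJ)/def2-SVP in the gas phase.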